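Let us start where the forecaster starts, with nothing but the drawing of `C[CH:5]([C:3]#N)[CH2:2][CH:7]=O` on the board. The forecaster pictured the cyano carbon bridging between its old partner and its new one inside a small cycle of reacting atoms. It reasoned that the cyano group could use its own pi system to support such a partially bonded arrangement. The forecaster thought that the aldehyde carbon would be ready to accept the incoming carbon. Even so, the forecaster argued that a carbon group handed across so small a cycle would find few sources of stabilisation at the saddle, and that the accompanying carbon-carbon cleavage would cost bonding as well, so the climb was expected to exceed that of six-centre pericyclic processes. On the geometry, the forecaster reasoned that the old bond to the cyano carbon should be stretched beyond a normal single bond. It thought the new bond should be the longer of the two, since its formation was expected to trail the cleavage. With the remaining bonds pictured as partly changed, the forecaster judged that the transition state would be central.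

Now we read the drawing ourselves. The cyano carbon C3 sits on C5, which also carries the methyl group. C5 is joined to the methylene C2, and C2 to the aldehyde carbon C7. The products are `[CH2:2]=[CH:5]C` and `N#[C:3][CH:7]=O`. To get there, C7-C3 forms, C5-C3 breaks, C2-C7 breaks, and C5-C2 rises to a double bond. The reacting atoms C3, C5, C2 and C7 close a ring of four atoms at the transition state.

We turn to the optimised saddle point, and we take the incoming bond to begin with. The calculation places C7-C3 at 1.77 Å at the transition state, against C7-C3 at 1.48 Å at the product end of the path. The blind forecast of 2.15 Å for C7-C3 at the transition state is 0.38 Å longer than the calculated value. Next we look at the bond that the cyano group leaves. It starts with C5-C3 at 1.47 Å at the reactant end of the path, and the saddle point shows C5-C3 at 2.16 Å at the transition state. For this departing bond, the forecast of 2.00 Å for C5-C3 is 0.16 Å shorter than the calculated value. The guess that the new bond would be longer than the old bond does not hold: it is the shorter at the saddle point. The remaining sigma bond of the ring is found as C2-C7 at 1.67 Å, and the structure carries a single imaginary frequency of 751i cm-1.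

How far has each bond come? A word on conventions before we answer: charges are IAO charges and bond orders are Wiberg bond orders in the IAO basis, at B3LYP-D3(BJ)/def2-SVP. On that footing, C5-C3 has made 76% of its change in bond order at the transition state, and C7-C3 has made 60% of its change in bond order. For the backbone bond, C2-C7 has made 27% of its change in bond order. We also note C5-C2 with a bond order of 1.18. On average the three forming and breaking bonds stand at 54% of their change in bond order. Regarding the place of the saddle point along the path, the blind forecast that the transition state would be central holds: this is a central transition state.

That leaves the height of the climb, and here we need our energy convention: unless something else is named, an energy here is an electronic energy at ωB97M-V/def2-TZVP on geometries from B3LYP-D3(BJ)/def2-SVP in the gas phase, and a barrier is counted from the minimum at the reactant end of the path. The products come out with a reaction energy in electronic energy between the minima at the two ends of the path at ωB97M-V/def2-TZVP//B3LYP-D3(BJ)/def2-SVP in the gas phase that comes to 31.8 kcal/mol. For the saddle point itself we obtain a barrier of 79.7 kcal/mol in electronic energy above the minimum at the reactant end of the path at ωB97M-V/def2-TZVP//B3LYP-D3(BJ)/def2-SVP in the gas phase. The blind forecast of 56.0 kcal/mol for the barrier in electronic energy above the minimum at the reactant end of the path at ωB97M-V/def2-TZVP//B3LYP-D3(BJ)/def2-SVP in the gas phase lies 23.7 kcal/mol under the calculated value.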